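`C[C:9]#[N+:6][CH2-:1].c1ccc([C:4]#[CH:8])nc1>>C[C:9]1=[N:6][CH2:1][C:4](c2ccccn2)=[CH:8]1`

`C[C:9]#[N+:6][CH2-:1].CS[C:4]#[CH:8]>>CS[C:4]1=[CH:8][C:9](C)=[N:6][CH2:1]1`

The two reactions shown share their class: either one, taken from left to right as drawn, is a 1,3-dipolar cycloaddition of a nitrile ylide to an alkyne.

Both reactions take the same nitrile ylide on the left-hand side. It is a chain of C1, N6 and C9: a methylene end at C1 with a negative formal charge, a positive formal charge on N6, a carbon-nitrogen triple bond running on to C9, and a methyl group on C9. Its partner in each reaction is a terminal alkyne, with C8 carrying the hydrogen and C4 carrying the group. On the right-hand side stands one neutral molecule, a five-membered ring of C1, N6, C9, C8 and C4. Two bonds are new there: C9-C8 forms, and C1-C4 forms. No pair of atoms loses its bond outright; C8-C4 drops to a double bond, and the carbon-nitrogen triple bond is drawn as a double bond.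

The one group changed is the one on C4. In the 2-pyridyl member it is a pyridine ring, joined to C4 through the ring carbon beside the ring nitrogen. In the methylthio member it is a methyl group on sulfur, joined to C4 through the sulfur. On both sides of each reaction the group sits directly on C4, one of the atoms whose bonds change.

Two reaction energies within 1.0 kcal/mol of each other are too close to call; otherwise the more negative one is named as the lower; both reaction energies are defined alike: the difference between the separate, relaxed molecules of the two sides, with the left-hand side subtracted; only the kind of energy changes; level and medium stay B3LYP-D3(BJ)/def2-SVP and the gas phase; neither kind of energy has structures of its own: structures and harmonic frequencies are those of B3LYP-D3(BJ)/def2-SVP; each free energy is that of ideal gases at 1 atm and 298.15 K; where two molecules become one, the free motion of two is traded for vibration in one, and the entropy so lost puts the reaction energy in free energy above the electronic one.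

The 2-pyridyl member's reaction energy in electronic energy amounts to -98.2 kcal/mol, the methylthio member's to -97.4 kcal/mol; the two differ by 0.8 kcal/mol: too close to call.

The reaction energies in free energy are -79.0 kcal/mol (the 2-pyridyl member) and -77.8 kcal/mol (the methylthio member); the two differ by 1.2 kcal/mol, with the 2-pyridyl member the lower.

The difference, the methylthio member's reaction energy less the 2-pyridyl member's, is what a formal exchange would cost or give: the methylthio member's reaction forwards together with the 2-pyridyl member's backwards.

From electronic energy to free energy, +19.2 kcal/mol is the shift of the 2-pyridyl member's reaction energy and +19.6 kcal/mol that of the methylthio member's; that takes the difference from +0.8 kcal/mol to +1.2 kcal/mol: a change of 0.4 kcal/mol.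

From 305 reactions of this class 330 pairs were formed and counted: signs aside, the median is 19.2 kcal/mol for a reaction energy's shift and 0.4 kcal/mol for a difference's change, and 0.8 kcal/mol bounds the change in eight pairs out of ten; for the 193 pairs that can be ranked in electronic energy, the ranking in free energy is the same in 169, reversed in none and too close to call in 24; this pair was itself counted for the class.

For a pair of the class that was not counted, the difference in electronic energy is kept as the estimate in free energy, with 0.8 kcal/mol either way covering eight cases out of ten; of the 193 ranked pairs the ranking survives in 169; one reaction energy alone shifts by 19.2 kcal/mol in the median, at least double the 0.4 kcal/mol of a difference; what is measured is the change of the kind of energy, not the error of the harmonic treatment.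

This pair: a change of 0.4 kcal/mol in the difference, within the 0.8 kcal/mol that covers eight pairs in ten; no ranking can be given in electronic energy; in free energy the 2-pyridyl member is the lower.

How often such an estimate holds was counted on some computed cases of the class; for further cases it may hold less often.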